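The reactant end of the path holds two molecules with no bond between them, `C=C/[CH:7]=[N+:4](/C)[CH2-:8]` and `CC[C:2]#[C:6]C`. In the first, N4 carries a formal positive charge and a methyl group; it is double-bonded to C7 and singly bonded to C8, a methylene carbon with a formal negative charge. C7 bears one hydrogen and a vinyl group. In the second, a triple bond joins C2, which bears an ethyl group, to C6, which bears a methyl group. The step as drawn is `C=C/[CH:7]=[N+:4](/C)[CH2-:8].CC[C:2]#[C:6]C>>C=C[C@H:7]1[N:4](C)[CH2:8][C:2](CC)=[C:6]1C`. The step drawn here, read from left to right, is a 1,3-dipolar cycloaddition of an azomethine ylide to an alkyne. Reading the two sides against each other, C7-C6 forms and C8-C2 forms, so the three atoms C7, N4 and C8 and the two atoms C2 and C6 close a ring of five atoms. C7-N4 drops to a single bond. C6-C2 stands as a double bond in the drawn product, with the ethyl group still on C2 and the methyl group still on C6. N4 and C8 carry no formal charge there, and C7 has become a stereocentre that holds the vinyl group, its hydrogen, N4 and C6. The vinyl double bond appears unchanged on both sides of the drawing.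

In what follows, unless something else is named, barriers are counted from the complex of the two partners and given in electronic energy, in the gas phase, at B3LYP-D3(BJ)/def2-SVP. Throughout, bond orders are Wiberg bond orders in the IAO basis and charges are IAO charges. Where does the transition state lie? 30% of the stretch of the path in which the bonds change lies before the transition state. For the atom pairs C7 with C6 and C8 with C2, once 30% of the stretch of the path in which the bonds change lies behind, the electronic energy at B3LYP-D3(BJ)/def2-SVP in the gas phase has come to 7.6 kcal/mol above the complex of the two partners; C7-C6 measures 2.64 Å (bond order 0.17), C8-C2 measures 2.29 Å (0.28). How high is the barrier at this saddle point? The computed climb comes out as a 7.6 kcal/mol barrier at B3LYP-D3(BJ)/def2-SVP in the gas phase, in electronic energy, above the complex of the two partners, beside a 9.0 kcal/mol barrier at ωB97M-V/def2-TZVP//B3LYP-D3(BJ)/def2-SVP in the gas phase, in electronic energy, above the complex of the two partners. How far have the two forming bonds come at the transition state? The two forming bonds have made 22% of their change in bond order at the transition state, on average: by that measure (under 40% early, over 60% late) it is early; where it lies on the way, in per cent of the stretch, is another measure. The path runs in one stage. For C7 with C6 and C8 with C2 the path then reaches another point: once 75% of the stretch of the path in which the bonds change lies behind, the electronic energy at B3LYP-D3(BJ)/def2-SVP in the gas phase has come to 23.4 kcal/mol below the complex of the two partners; C7-C6 measures 2.06 Å (bond order 0.67), C8-C2 measures 1.64 Å (0.90). The path goes on beyond the point at 75% of that stretch: the energy there is still 42.4 kcal/mol above the minimum at the product end of the path. The calculation gives a -65.8 kcal/mol reaction energy at B3LYP-D3(BJ)/def2-SVP in the gas phase, in electronic energy, between the minima at the two ends of the path.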